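The forecaster thought at once of the open end of the double bond. I take the same start and read the drawing. Here it is: `COC[N:1]=[N+:5]=[N-:9].C[C:2](C=O)=[CH2:3]>>COC[N:1]1[N:5]=[N:9][C@:2](C)(C=O)[CH2:3]1`. The step drawn here, read from left to right, is a 1,3-dipolar cycloaddition of an azide to an alkene. Partner A is `COC[N:1]=[N+:5]=[N-:9]`, which bears N1, N5 and N9, and partner B is `[CH2:3]=[C:2](C)C=O`, which bears C2 and C3.

I note the atoms one by one. N1 carries the methoxymethyl group. N9 is the terminal nitrogen. C3 is a methylene end. C2 bears a methyl group and the formyl group. N1-C3 forms. N9-C2 forms. N1-N5 drops to a single bond. C3-C2 drops to a single bond. That closes a five-membered ring.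

Now the forecast, step by step. The forecaster reasoned that the unsubstituted methylene C3 should be the more open and more electrophilic terminus. It expected N1 to reach C3 with the shorter forming bond. It thought the methyl and formyl groups on C2 would hold N9 back. N9-C2 should then be the longer forming bond, and the geometry should be clearly uneven. The forecaster reasoned that the azide would have to bend and the alkene would have to pyramidalize ahead of any strong bonding. It expected the aldehyde to lower the barrier somewhat. It thought the methyl group and a weak orbital match would keep the barrier demanding. It reasoned that the step would release energy, and it pictured clear distortion of the geometry all the same. It concluded that the transition state would be central.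

Those are the expectations. I turn to the calculation and take one thing at a time.

The calculation locates a transition state with a single imaginary frequency of 390i cm-1. Along the path the bonds change in one stage.

I go to the bond at the methylene end. The optimised structure has N1-C3 at 2.02 Å at the transition state. The forecast of 2.15 Å for N1-C3 came out 0.13 Å too long, which counts as a hit.

Then the bond at C2. Here the structure has N9-C2 at 2.32 Å. For this second length, the forecast of 2.40 Å for N9-C2 came out 0.08 Å too long, which counts as a hit.

For scale I take the ring as it closes, with N1-C3 at 1.46 Å at the product end of the path and N9-C2 at 1.51 Å.

Now the height. I need the convention for energies, and I fix it here. The level is ωB97M-V/def2-TZVP//B3LYP-D3(BJ)/def2-SVP in the gas phase, the energies are given in electronic energy and a barrier is counted from the separated molecules, unless something else is named.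

For the step as a whole I note a reaction energy of -27.8 kcal/mol between the separate, relaxed molecules of the two sides, in electronic energy at ωB97M-V/def2-TZVP//B3LYP-D3(BJ)/def2-SVP in the gas phase.

The frontier orbitals come next. Across the two partners, the gap from the HOMO of partner B to the LUMO of partner A at B3LYP-D3(BJ)/def2-SVP, 6.3 eV, is larger than the gap from the HOMO of partner A to the LUMO of partner B at B3LYP-D3(BJ)/def2-SVP, 5.5 eV.

Then the cost of reaching the transition state, split into its parts. The 18.5 kcal/mol of electronic energy to distort partner A, the 10.3 kcal/mol of electronic energy to distort partner B and the electronic interaction energy of -18.3 kcal/mol between them add up to the barrier of 10.5 kcal/mol in electronic energy above the separated molecules at B3LYP-D3(BJ)/def2-SVP in the gas phase.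

I want the same climb from other levels too, and I keep them in one line. Level after level on the same structures (the saddle point and the minima on both sides, from B3LYP-D3(BJ)/def2-SVP), the barrier in electronic energy above the separated molecules in the gas phase reads 10.5 kcal/mol at B3LYP-D3(BJ)/def2-SVP, 14.3 kcal/mol at M06-2X/6-31G(d), 20.0 kcal/mol at M06-2X/def2-TZVP, 15.1 kcal/mol at PBE0-D3(BJ)/def2-TZVP and 17.8 kcal/mol at ωB97M-V/def2-TZVP. The blind forecast of 22.0 kcal/mol for the barrier in electronic energy above the separated molecules at ωB97M-V/def2-TZVP//B3LYP-D3(BJ)/def2-SVP in the gas phase came out 4.2 kcal/mol too high.

One question remains: how far has the step come at the transition state? I fix the terms for that. By bond order is meant the Wiberg bond order in the IAO basis, by charge the IAO charge, at B3LYP-D3(BJ)/def2-SVP.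

Charge is the quick check. Here partner A has given up 0.05 e of charge at the transition state, and partner B has taken up 0.05 e of charge at the transition state.

The forming bonds show a bond order of 0.41 for N1-C3 at the transition state and a bond order of 0.26 for N9-C2. Inside the partners I find a bond order of 1.41 for N1-N5, a bond order of 1.45 for C3-C2 and a bond order of 2.16 for N5-N9.

I put these on a scale from start to end. N1-C3 stands at 42% of its change in bond order, and N9-C2 stands at 28% of its change in bond order. On average the two forming bonds stand at 35% of their change in bond order.

As to the look of the saddle point, the blind forecast that the transition state would be central does not hold: the transition state is early.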